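I start with the drawings. The diene is `C=C/C=C/C` in the methyl member and `C=C/C=C/F` in the fluoro member. Its partner is `N#C/C=C/Cl` in both. I label the methyl case: `C/[CH:9]=[CH:6]/[CH:3]=[CH2:8].N#C/[CH:4]=[CH:2]/Cl>>C[C@H:9]1[CH:6]=[CH:3][CH2:8][C@@H:2](Cl)[C@@H:4]1C#N`. C8 is a bare methylene end. C9 is the other end of the diene, and C9 carries the group that changes. The partner has the cyano group on C4 and the chlorine on C2. Two bonds form: C8-C2 and C9-C4. The varied group sits directly on an atom that gains a bond. C2-C4 drops to a single bond. C8-C3 and C6-C9 drop to single bonds too, and C3-C6 rises to a double bond. The reacting atoms form a ring of six atoms, and the path is exo in both members.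

What should the swap do to the barrier? The forecaster reasoned that a methyl group would raise the filled frontier orbital of the diene. That should tighten its match with the empty orbital of the partner and bring the barrier down. Fluorine was expected to lower that filled orbital slightly and to worsen the match. The forecaster argued that a carbon bearing fluorine would also resist bending at the forming bond, but that premise is probably mistaken, since fluorine tends to prefer a pyramidal carbon to a flat one. The forecaster concluded that the methyl member would have the lower barrier, and it guessed a size for the gap.

Now to the energies. Energies are given in electronic energy at ωB97M-V/def2-TZVP//B3LYP-D3(BJ)/def2-SVP in the gas phase, unless something else is named, and a barrier is counted from the separated molecules. The blind forecast that the methyl member would have the lower barrier holds: the barrier in electronic energy above the separated molecules at ωB97M-V/def2-TZVP//B3LYP-D3(BJ)/def2-SVP in the gas phase for the methyl member, 18.7 kcal/mol, is lower than that for the fluoro member, 19.8 kcal/mol. Member against member, the barrier in electronic energy above the separated molecules at ωB97M-V/def2-TZVP//B3LYP-D3(BJ)/def2-SVP in the gas phase of the fluoro member lies 1.1 kcal/mol above that of the methyl member. The blind forecast of 1.5 kcal/mol for the gap by which the methyl member would lie below the other, both barriers taken in electronic energy above the separated molecules at ωB97M-V/def2-TZVP//B3LYP-D3(BJ)/def2-SVP in the gas phase, came out 0.4 kcal/mol too large, which counts as a hit.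

Now I go inside each transition state. The charges are IAO charges and the bond orders are of Wiberg's kind, in the IAO basis, at B3LYP-D3(BJ)/def2-SVP. The changed group stands on C9. The bond to ask about next is C9-C4, then C8-C2, then the charges on the reacting carbons. The two members are about the same in the share of its change in bond order that C8-C2 has made, the share of its change in bond order that C9-C4 has made, the charge on C8, the charge on C2 and the charge on C4, all at the transition state. That leaves C9 itself. The charge on C9 at the transition state of the methyl member, -0.07 e, is more negative than that at the transition state of the fluoro member, 0.19 e.

I ask where on the path the saddle point lies. The transition state is early in both members.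

Where does each step end? I follow it to the ring product, `C[C@H]1C=CC[C@@H](Cl)[C@@H]1C#N` for methyl and `N#C[C@H]1[C@H](Cl)CC=C[C@@H]1F` for fluoro. The reaction energy in electronic energy between the separate, relaxed molecules of the two sides at ωB97M-V/def2-TZVP//B3LYP-D3(BJ)/def2-SVP in the gas phase for the methyl member, -48.0 kcal/mol, and that for the fluoro member, -47.5 kcal/mol, are about the same.

One more pair of barriers remains: the barrier in electronic energy above the separated molecules at B3LYP-D3(BJ)/def2-SVP in the gas phase for the methyl member, 12.6 kcal/mol, and that for the fluoro member, 13.5 kcal/mol, are about the same.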